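Which groups sit on the reacting atoms, and which stand next to them? The reaction as drawn is `C[BH-:5](C)[O+:1]=[CH:9]Cc1ccc(C(F)(F)F)cc1>>C[B:5](C)[O:1][CH2:9]Cc1ccc(C(F)(F)F)cc1`. The step drawn here, read from left to right, is a hydride shift from boron to carbon in the Lewis adduct of a borane and a carbonyl compound.

What does each reacting atom bear in the reactant? B5 carries two methyl groups and H5, and it is also bonded to O1. That makes four bonds to boron, which has a formal negative charge. O1 is bonded to B5 and joined by a double bond to C9, and it has a formal positive charge. The two formal charges therefore sit on adjacent atoms. C9 bears one hydrogen of its own and a methylene group.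

What lies beyond that methylene group? It links C9 to a benzene ring of six carbons. A trifluoromethyl group sits on this ring, para to the methylene group. The ring, its trifluoromethyl group and the methylene group keep all their bonds as drawn, and so do the two methyl groups on B5.

Which bonds change? One bond breaks, B5-H5, and one forms, H5-C9. C9-O1 drops to a single bond. The step has one reactant and one product, and H5 stays within the same molecule.

What is new in the product? C9 now bears two hydrogens, the former H5 among them, and its link to O1 is a single bond. B5 has three bonds, to its two methyl groups and to O1. Every atom of this molecule is neutral as drawn.

Counted from the reactant at its lowest located minimum: electronic energies, gas phase, geometries from B3LYP-D3(BJ)/def2-SVP throughout. -0.9 kcal/mol: by so much this step's barrier moves from B3LYP-D3(BJ)/def2-SVP, 10.7 kcal/mol, to ωB97M-V/def2-TZVP, 9.8 kcal/mol. The 30 steps of its class computed alike show -1.6 kcal/mol in the median for that change, eight of ten between -2.8 kcal/mol and -0.9 kcal/mol: this step lies at the upper edge of that span. The barrier at B3LYP-D3(BJ)/def2-SVP with the class's median added came within 1.2 kcal/mol of the barrier at ωB97M-V/def2-TZVP in eight of ten or more of these steps: allow for as much on a next step of the class. Held against this step: the sum, 9.1 kcal/mol, lies 0.7 kcal/mol from the barrier at ωB97M-V/def2-TZVP, 9.8 kcal/mol: inside the allowance.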